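`[Ni:2]([CH2:6][CH2:1]c1cc(F)ccc1CNC(Cc1oc(-c2ccccn2)nn1)=O)([Cl:5])<-[P:4](C)(c1ccccc1)C`

I start with the organic partner, an arylethyl chain held on Ni2 through its end carbon C6. Here is the step: `[Ni:2]([CH2:6][CH2:1]c1cc(F)ccc1CNC(Cc1oc(-c2ccccn2)nn1)=O)([Cl:5])<-[P:4](C)(c1ccccc1)C>>[NiH:2]<-1([Cl:5])(<-[CH2:6]=[CH:1]1c1c(CNC(Cc2nnc(o2)-c2ncccc2)=O)ccc(c1)F)<-[P:4](c1ccccc1)(C)C`. OrbMol v2 (a neural network potential) gave the energies and structures. I read the drawing first, atom by atom. Arrows in the drawing mark ligand atoms that lend electrons to the metal, and arrows from neighbouring carbons stand for one side-on hold. What else sits on the metal? The ligands of Ni2 at the start include dimethylphenylphosphine and chloride. Beyond C1 hangs a fluorinated benzene ring, and its amide arm ends in an oxadiazole ring carrying a pyridine ring. Which hydrogen travels, and where does it go? As drawn, Ni2-H1 forms, and C1-H1 breaks; C1 joins Ni2 as part of the bound alkene. What happens here is the loss of a beta hydrogen from a nickel alkyl to the metal. Now I ask what the drawing leaves open. Does Ni2 already touch that hydrogen before the step begins? It is not drawn, but at the start H1 and C1 are already held by Ni2, an agostic contact. How do the groups stand around the metal? At the start C6 stands across Ni2 from P4, at the end the former H1 from Cl5, and no rearranged form was computed. Which spin state applies? All three points were computed with paired spins, as a singlet. Now I walk through the shape. What do the atoms of the moving hydrogen's old bond look like first? At the outset C1-H1 is 1.24 Å, and Ni2-C1 is 2.10 Å at the outset. How does the new contact develop? Ni2-H1 runs from 1.59 Å at the outset to 1.44 Å at the top and to 1.45 Å at the finish. The saddle-point length of C1-H1 is left out, as the method fixes it less well. Does C6 keep its hold on Ni2? Ni2-C6 is 1.88 Å at the outset and 2.01 Å at the top. What happens to the link between C6 and C1 as the alkene takes form? C6-C1 is 1.39 Å at the top, against 1.47 Å at the outset and 1.36 Å at the finish. How do the phosphine and the chloride respond? At the top Ni2-P4 is 2.16 Å; it is 2.23 Å at the outset and 2.12 Å at the finish. Ni2-Cl5 is 2.18 Å at the outset, 2.22 Å at the top and 2.23 Å at the finish. What of the angle at the metal? At the outset the angle C6-Ni2-Cl5 is 98°, at the top 93°, at the finish 87°. I turn to the energies. OrbMol v2 approximates ωB97M-V/def2-TZVPD, and a small network taught at this level on like steps corrected the electronic energies. I set my reference before I read anything. Gas-phase electronic energy is meant, counted from the starting minimum, unless said otherwise. The path opens with a climb of 2.0 kcal/mol in electronic energy to the saddle point, and I note 1.9 kcal/mol as the free energy of activation at 298 K and one atmosphere (low modes treated after Grimme). The path was traced from a single initial conformer. What does the whole step cost? The end minus the start is 0.4 kcal/mol in electronic energy, too little to call one the lower. The free energy of the step at 298 K comes to 0.8 kcal/mol. The correction enters the electronic energy only, and the thermal terms are the potential's own. What about the travelling hydrogen itself? Zero-point energy is left out of the electronic energies, and a hydrogen moves in this step. With zero-point energy the reverse barrier lies under one kcal/mol. One barrier of the step, forward or back, is near the error of the method. Only this one step of the cycle was calculated.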